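Here is the step as drawn: `Nc1ncnc2c1c(=O)ccn2[C@H]1O[C@H](CO)[C@@H](O)[C@]1(O)[C:6]#[CH:3].COc1ccc([N:1]=[N+:4]=[N-:5])cc1>>COc1ccc(-[n:1]2[cH:3][c:6]([C@@]3(O)[C@H](O)[C@@H](CO)O[C@@H]3n3ccc(=O)c4c(N)ncnc43)[n:5][n:4]2)cc1`. I start with the bonds. C3-N1 has to form. C6-N5 has to form. I look for a bond that breaks outright and find none on either side.

Now the atoms, one at a time. C3 is the terminal alkyne carbon and carries one hydrogen. C6 is its partner in the triple bond, and it carries a ring carbon of the sugar. That ring carbon bears a hydroxyl group. N1 is the azide nitrogen bonded to the anisyl ring, and the methoxy group stands para to it. N4 is the middle nitrogen, with the formal plus charge. N5 is the terminal nitrogen, with the formal minus charge. So N1 pairs with C3, N5 pairs with C6, and the new ring holds N1, N4, N5, C6 and C3. The reaction is a cycloaddition of an azide to a terminal alkyne that gives the 1,4-triazole.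

I write down what is open. How long are the new contacts at the saddle point? Has one of them come further than the other? What happens to C3-C6 and N4-N5? How high is the barrier, and where does the step finish? The neural network potential OrbMol v2 gave both energies and geometries. The potential was fitted to ωB97M-V/def2-TZVPD. A small network taught on like steps at the potential's target DFT level corrected geometries and energies alike.

I take the lengths now. The geometry shows lengths of 2.14 Å for C3-N1 and 2.13 Å for C6-N5 at the saddle point. I set the other picture beside it: a C3-N1 distance of 1.35 Å at the path's end and a C6-N5 distance of 1.36 Å at the product end.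

Now I need the bonding itself: GFN2-xTB yielded both the charges and the Wiberg bond orders. The new bonds show C3-N1 with a bond order of 0.25 in the transition structure and C6-N5 with a bond order of 0.27. Then I turn to C3-C6 and N4-N5. Here I have C3-C6 with a bond order of 2.58 and N4-N5 with a bond order of 2.07.

I am ready for the energy. For that, values are gas-phase electronic energy, counted from the isolated molecules. The climb comes to an activation barrier of 18.9 kcal/mol. The step closes with a reaction energy that comes to -75.0 kcal/mol, between the isolated, relaxed molecules of both sides. A single initial conformer lies behind the barrier. Not drawn is a hydrogen bond at the end, from a hydroxyl hydrogen to N5.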